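`CC(=O)[N-:1]/[N+:3](C)=[N:5]/C.C/[CH:2]=[CH:8]/C>>CC(=O)[N:1]1[N:3](C)[N:5](C)[C@@H:2](C)[C@@H:8]1C`

`CC(=O)[N-:1]/[N+:3](C)=[N:5]/C.C/[CH:2]=[CH:8]/OC(F)(F)F>>CC(=O)[N:1]1[N:3](C)[N:5](C)[C@H:2](C)[C@H:8]1OC(F)(F)F`

The pair shown is made of two reactions of a single class: from left to right as drawn, a 1,3-dipolar cycloaddition of an azimine to an alkene each time.

Same in both reactions: the azimine on the left-hand side, three nitrogens in a chain, N1 bonded to N3 and N3 to N5. N1 carries the acetyl group and a formal negative charge, N3 a methyl group and a formal positive charge, N5 a methyl group, and N3-N5 is drawn double. Its partner on the left is an alkene with the double bond C2-C8, and C2 carries a methyl group in both.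

Right-hand side, each time: one molecule, a five-membered ring running N1, N3, N5, C2, C8 and back to N1, with no formal charges.

Bonds to keep straight, the same for both members: the right-hand side has two that the left-hand side lacks. N5-C2 forms, and N1-C8 forms. No bond disappears outright. N5-N3 drops to a single bond, and C2-C8 drops to a single bond.

The one changed group is the substituent on C8. In the methyl member it is a methyl group. In the trifluoromethoxy member it is a trifluoromethoxy group, bonded to C8 through its oxygen, with the three fluorines on the carbon beyond that oxygen. Left-hand side: it stands on an atom whose bonds change, the alkene carbon. Right-hand side: it stands on that same atom, now a ring carbon bonded to N1.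

Lower means more negative or less positive, and a lower member is named only where the two differ by more than 1.0 kcal/mol; only the kind of energy changes; level and medium stay B3LYP-D3(BJ)/def2-SVP and the gas phase; either member's reaction energy is a difference between the separate, relaxed molecules of the two sides: right-hand side less left-hand side; the four numbers rest on the structures optimised at B3LYP-D3(BJ)/def2-SVP, on which the harmonic frequencies are computed at the same level; the zero-point-corrected energy of a molecule is its electronic energy together with what its harmonic vibrations hold at absolute zero.

In electronic energy the methyl member shows a reaction energy of -45.5 kcal/mol, the trifluoromethoxy member one of -51.5 kcal/mol; the two differ by 6.0 kcal/mol, with the trifluoromethoxy member the lower.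

The reaction energies in the zero-point-corrected energy are -40.6 kcal/mol (the methyl member) and -46.8 kcal/mol (the trifluoromethoxy member): a difference of 6.2 kcal/mol, and the trifluoromethoxy member lies lower.

The difference, the trifluoromethoxy member's reaction energy less the methyl member's, is what a formal exchange would cost or give: the trifluoromethoxy member's reaction forwards together with the methyl member's backwards.

Between electronic energy and the zero-point-corrected energy the shifts in reaction energy are +4.9 kcal/mol for the methyl member, +4.7 kcal/mol for the trifluoromethoxy member; with its sign, the difference is -6.0 kcal/mol before and -6.2 kcal/mol after the change, 0.2 kcal/mol apart.

For this class the count runs over 289 pairs, which draw on 214 reactions: this change of the kind of energy shifts a reaction energy by 4.7 kcal/mol and the difference within a pair by 0.2 kcal/mol, median sizes; in eight pairs out of ten the difference changes by at most 0.5 kcal/mol; for the 224 pairs that can be ranked in electronic energy, the ranking in the zero-point-corrected energy is the same in 217, reversed in none and too close to call in 7; this pair is part of that count.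

For one more pair from the class, the difference in electronic energy is kept as the estimate in the zero-point-corrected energy, with 0.5 kcal/mol either way covering eight cases out of ten; in 217 of the 224 ranked pairs the lower member stays the same; the 0.2 kcal/mol of a difference compares with 4.7 kcal/mol for a reaction energy on its own: at least double; what is measured is the change of the kind of energy, not the error of the harmonic treatment.

Held against that rule, this pair's difference changes by 0.2 kcal/mol, within the rule's 0.5 kcal/mol; and the trifluoromethoxy member keeps the lower reaction energy from electronic energy to the zero-point-corrected energy.

How often such an estimate holds was counted on some computed cases of the class; for further cases it may hold less often.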